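`C[B:1](C)[CH2:8]/[CH:6]=[CH:9]\c1ccc(Cl)cc1`

Two methyl groups sit on the boron atom B1 of `C[B:1](C)[CH2:8]/[CH:6]=[CH:9]\c1ccc(Cl)cc1`, and its third bond runs to the methylene carbon C8. Next to C8 stands C6, which bears one hydrogen and is joined by a double bond to C9. C9 also bears one hydrogen, and its remaining substituent is a benzene ring with a chlorine atom para to the point of attachment. As drawn, C8 and that ring stand cis across the C6-C9 double bond. The step leads to `C[B:1](C)[C@@H:9](c1ccc(Cl)cc1)[CH:6]=[CH2:8]`. As drawn, from left to right, this step is a 1,3-borotropic shift of an allylboron compound. Four bonds between labelled atoms change, all within the chain of B1, C8, C6 and C9. B1-C8 breaks and the new bond B1-C9 forms, so the boron atom passes from one end of the three-carbon unit to the other. C8-C6 rises to a double bond, and C6-C9 drops to a single bond. The boron atom is bonded to three carbon atoms on each side of the arrow, and its two methyl groups stay in place. No atom is gained or lost, so the two structures are isomers, and one molecule stands on each side. C8 is now the methylene end of a vinyl group. C9 now bears B1, C6, the chlorine-substituted ring and one hydrogen: four different groups, which make it a stereocentre, drawn with one defined configuration. Geometries from B3LYP-D3(BJ)/def2-SVP; on them electronic energies in the gas phase, barriers from the reactant at its lowest located minimum. 16.8 kcal/mol at B3LYP-D3(BJ)/def2-SVP, 14.0 kcal/mol at ωB97M-V/def2-TZVP: this step's barrier moves by -2.8 kcal/mol between the two. In its class, 131 steps computed alike, the same change comes to -1.6 kcal/mol in the median and to between -2.9 kcal/mol and -0.5 kcal/mol in eight of ten: this step lies inside that span. In eight of ten or more of these steps the class's median, added to the barrier at B3LYP-D3(BJ)/def2-SVP, gave the barrier at ωB97M-V/def2-TZVP to within 1.3 kcal/mol: on a next step of the class computed alike allow for that much. On this step itself 16.8 kcal/mol with the median added gives 15.2 kcal/mol, 1.2 kcal/mol from the 14.0 kcal/mol at ωB97M-V/def2-TZVP: within that allowance; with nothing added the two barriers lie 2.8 kcal/mol apart; this step is itself among the 131 steps counted.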